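Hydrogen member: `[CH2:3]=[N+:7]=[N-:5].Fc1ccc(C[C:8]#[CH:1])cc1>>Fc1ccc(C[C:8]2=[CH:1][N:5]=[N:7][CH2:3]2)cc1`

Methyl member: `C[CH:3]=[N+:7]=[N-:5].Fc1ccc(C[C:8]#[CH:1])cc1>>C[C@H:3]1[N:7]=[N:5][CH:1]=[C:8]1Cc1ccc(F)cc1`

The pair shown is made of two reactions of a single class: from left to right as drawn, a 1,3-dipolar cycloaddition of a diazo compound to an alkyne each time.

One group is exchanged between the two structures: a hydrogen on C3 in the hydrogen member is a methyl group in the methyl member. On the left-hand side, each member has two separate molecules. One is the diazo compound, an open chain C3, N7, N5 with a positive formal charge on N7 and a negative one on N5. The other is the alkyne, with a triple bond C8-C1; C1 is the terminal carbon bearing a hydrogen, and C8 carries a methylene link to a fluorine-substituted benzene ring. On the right-hand side, each member has one molecule, with a ring of five atoms running C3, C8, C1, N5, N7 and no formal charges. Two bonds form, C3-C8 and N5-C1. C3-N7 drops to a single bond, and C8-C1 is a double bond on the right-hand side. The methyl group sits directly on C3 on both sides: on the left on the terminal carbon of the diazo chain, on the right on the ring carbon joined to N7 and C8.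

Two reaction energies within 1.0 kcal/mol of each other are too close to call; otherwise the more negative one is named as the lower; one definition serves both members: right-hand side less left-hand side, taken between the separate, relaxed molecules of the two sides; the reaction energies compared are electronic ones, from the single level B3LYP-D3(BJ)/def2-SVP; structures are not part of the comparison: reactants and products are the gas-phase ones in both media. In the gas phase the reaction energy of the hydrogen member is -55.2 kcal/mol and that of the methyl member -57.7 kcal/mol: the methyl member is lower in reaction energy by 2.5 kcal/mol. For the reaction energy in a conductor-like polarizable continuum model of acetonitrile the calculation returns -57.2 kcal/mol for the hydrogen member and -58.9 kcal/mol for the methyl member: a difference of 1.7 kcal/mol, and the methyl member lies lower. Subtracting the hydrogen member's reaction energy from the methyl member's gives the energy of a formal exchange: the methyl member's reaction forwards, the hydrogen member's backwards. The hydrogen member's reaction energy shifts by -2.0 kcal/mol between the gas phase and the conductor-like model of acetonitrile; the methyl member's shifts by -1.2 kcal/mol; with its sign, the difference is -2.5 kcal/mol before and -1.7 kcal/mol after the change, 0.8 kcal/mol apart. For 329 pairs from 315 reactions of the class, a reaction energy shifts by 1.0 kcal/mol in the median, a difference by 0.6 kcal/mol (sizes only); eight in ten differences change by 1.6 kcal/mol at most; of 261 pairs with a lower member in the gas phase, that member is still the lower in the conductor-like model of acetonitrile in 227, the other one in none, and the call is too close in 34; that count includes this pair. Given a further pair from this class, estimate the difference in the conductor-like model of acetonitrile by the one in the gas phase; eight times out of ten the two lie within 1.6 kcal/mol; of the 261 ranked pairs the ranking survives in 227; the 0.6 kcal/mol of a difference compares with 1.0 kcal/mol for a reaction energy on its own: larger, though not double; whether the continuum model is right in itself, these counts do not say. Carried over unchanged, this pair's difference would be off by 0.8 kcal/mol, within the 1.6 kcal/mol allowed; the ranking is the same both times: the methyl member lies lower in the gas phase and in the conductor-like model of acetonitrile.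

How often such an estimate holds was counted on some computed cases of the class; for further cases it may hold less often.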